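Take the step as drawn and read its groups off the structures: `C[Si](C)(C)O[C:9]1=[CH:6][CH2:4][N:7]=[N:3][C@H:1]1C>>C[Si](C)(C)O/[C:9](=[CH:1]/C)[CH:6]=[CH2:4].[N:3]#[N:7]`. What sits on the atoms that react? C1 bears a methyl group and one hydrogen, and it is a stereocentre. Its neighbour C9 bears a trimethylsilyloxy group, an oxygen joined to a silicon that carries three methyl groups. C6 has one hydrogen, and C4 is a methylene carbon with two. N3 is bonded to C1 and N7 to C4, and the two nitrogens share a double bond. Look also at the carbon-carbon double bond of the reactant: C9 and C6 share it. C1 stands next to C9, so the carbon with the methyl group is a neighbour of the carbon with the oxygen. Without labels, the reactant is `C[C@@H]1N=NCC=C1O[Si](C)(C)C`, and its ring has six atoms: C1, N3, N7, C4, C6 and C9. The products are `C=C/C(=C\C)O[Si](C)(C)C` and `N#N`.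

The step drawn here, read from left to right, is a retro-Diels-Alder loss of dinitrogen from a 3,6-dihydropyridazine to a diene.

Now walk round the ring with me. Which bonds go? C1-N3 breaks, and C4-N7 breaks. That opens the ring and releases the two nitrogens as one molecule, dinitrogen, in which N7-N3 rises to a triple bond. And what becomes of the four carbons? They remain as a chain running from C4 through C6 and C9 to C1. C1-C9 rises to a double bond, C6-C4 rises to a double bond, and C9-C6 drops to a single bond. Where do the groups end up? You find the trimethylsilyloxy group still on C9, now an inner carbon of the diene. The methyl group is still on C1, at one end of the diene, and C1 has lost its stereocentre. C4, at the other end, is a methylene end, and it keeps its two hydrogens, as C6 keeps its one. The silicon and its three methyl groups stay outside the bonds that change. Nothing is added from outside: the atoms of the reactant are shared out between the two products. Six bonds change in all: two break, and four change their order.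

A bond's progress is the share made of its change in Wiberg bond order from end to end of the path; the energies, electronic, in the gas phase, at B3LYP-D3(BJ)/def2-SVP, count from the minimum at the reactant end of the path. This step's barrier is 13.2 kcal/mol and its reaction energy -31.5 kcal/mol. The saddle point has C1-N3 at 1.88 Å (bond order 0.55) and C4-N7 at 1.83 Å (bond order 0.58). At the saddle point the two breaking bonds have come 41% of their way on the mean; its class, 274 steps computed alike, has a median of 38%, with eight of ten from 35% to 41%: this step lies at the upper edge of that span, within a point of its end. Of these steps the half with a reaction energy of -31.5 kcal/mol or under has its saddle points at a median of 38%, the other half at 39%: within a point of each other: in this class the two halves do not part; this step is of the more downhill half. Three classes computed alike, in the order of their median reaction energies, each with that median and with the median of how far the bonds have come at its saddle points: this step's class, 274 steps: -31.5 kcal/mol, 38%; a rearrangement of an isocyanide to a nitrile, 195 steps: -19.3 kcal/mol, 61%; a 1,5-electrocyclisation of a vinyldiazo compound to a 3H-pyrazole, 58 steps: -2.4 kcal/mol, 41%. Within 3 points of the median of this step's class: there lie eight of ten or more of its steps, and so much a next step of the class has to allow for. At the more reliable ωB97M-V/def2-TZVP the median reaction energy for the 1,5-electrocyclisation of a vinyldiazo compound to a 3H-pyrazole would be about -9 kcal/mol in place of -2.4 kcal/mol.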